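Let us put the step on the board: `CN(C)C(=O)[C:5]1=[CH:4][CH:8]=[CH:1][C@H:6]1[SiH:9](C)C>>CN(C)C(=O)[C@:5]1([SiH:9](C)C)[CH:4]=[CH:8][CH:1]=[CH:6]1`. The forecaster pictured silicon bridging C6 and C5 at the transition state, partly bound to both carbons.

We read the drawing slowly before going on. The ring has five carbons: C5, C4, C8, C1 and C6. On the reactant side C6 is the saturated ring carbon, and it carries one hydrogen and the dimethylsilyl group through Si9. C5 sits next to it and carries the dimethylamide group, and C5-C4 and C8-C1 are drawn double. On the product side C5 carries both groups, C6 keeps its hydrogen, and C6-C1 and C4-C8 are drawn double. So Si9-C6 breaks and Si9-C5 forms in the same step, while C5-C4 and C8-C1 drop to single bonds and C6-C1 and C4-C8 rise to double bonds. As drawn, from left to right, this step is a [1,5]-sigmatropic shift of a silyl group around a cyclopentadiene ring.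

What would somebody make of this with no computer at hand? The forecaster reasoned that a large, polarisable silicon could tolerate such a bridged structure. It thought that the main motion would be silicon swinging between the two neighbouring carbons. It argued that the dimethylamide group would stabilise the reactant through conjugation with the diene and would lose that conjugation on the saturated carbon of the product. It concluded that the tolerance of silicon would keep the barrier down and that the lost conjugation would push it up. The forecaster expected both partial bonds to silicon to be stretched at the saddle point. It expected that saddle point to stand in the centre of the path.

Now we turn to the calculation, and we take the geometry to begin with. The calculation locates a saddle point with a single imaginary frequency of 267i cm-1. The path has a single stage. Along the path Si9-C6 and Si9-C5 change together.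

Take the bond that breaks: the optimised reactant has an Si9-C6 distance of 1.95 Å at the reactant end of the path, and the saddle point has an Si9-C6 distance of 2.22 Å at the transition state. The forecast of 2.26 Å for Si9-C6 came out 0.04 Å too long, which counts as a hit. Now the bond that forms: the computed product has an Si9-C5 distance of 1.98 Å at the product end of the path, and the saddle point has an Si9-C5 distance of 2.25 Å at the transition state. The forecast of 2.24 Å for Si9-C5 came out 0.01 Å too short, which counts as a hit.

Next comes the energy. Unless something else is named, an energy here is an electronic energy at ωB97M-V/def2-TZVP on geometries from B3LYP-D3(BJ)/def2-SVP in the gas phase, and a barrier is counted from the minimum at the reactant end of the path. For the step as a whole the calculation gives a 2.0 kcal/mol reaction energy in electronic energy between the minima at the two ends of the path at ωB97M-V/def2-TZVP//B3LYP-D3(BJ)/def2-SVP in the gas phase. The climb comes out as a barrier in electronic energy above the minimum at the reactant end of the path at ωB97M-V/def2-TZVP//B3LYP-D3(BJ)/def2-SVP in the gas phase that comes to 14.0 kcal/mol. The blind forecast of 17.0 kcal/mol for the barrier in electronic energy above the minimum at the reactant end of the path at ωB97M-V/def2-TZVP//B3LYP-D3(BJ)/def2-SVP in the gas phase came out 3.0 kcal/mol too high.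

How far have the bonds come at the top of that climb? Charges are IAO charges and bond orders are Wiberg bond orders in the IAO basis, at B3LYP-D3(BJ)/def2-SVP. The two bonds to silicon show an Si9-C5 bond order of 0.34 at the transition state and an Si9-C6 bond order of 0.38. Around the ring we read a C6-C1 bond order of 1.38 and a C4-C8 bond order of 1.45. The other two ring bonds stand at a C5-C4 bond order of 1.31 and a C8-C1 bond order of 1.42.

We look at the charges on the two ring carbons as well. The calculation has a charge of -0.35 e on C6 at the reactant end of the path and a charge of -0.23 e on C6 at the transition state. Its neighbour carries a charge of -0.06 e on C5 at the reactant end of the path and a charge of -0.15 e on C5 at the transition state. In the motion across the saddle point, Si9-C5 makes up 54% of the stretching of the two forming and breaking bonds in the imaginary mode, and Si9-C6 makes up 46% of the stretching of the two forming and breaking bonds in the imaginary mode. Si9-C5 has made 47% of its change in bond order at the transition state, and Si9-C6 has made 52% of its change in bond order. On average the two forming and breaking bonds stand at 50% of their change in bond order, with a synchronicity of 0.95 at the transition state. On the position of the saddle point along the path, the blind forecast that the transition state would be central holds: the saddle point is central.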